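Take the ring of atoms in which the bonds change: in `[CH:7]#[N+:5][O-:6].CC(=O)OC[CH:4]=[C:9](C)C>>CC(=O)OC[C@H:4]1[O:6][N:5]=[CH:7][C:9]1(C)C` the reacting atoms C7, N5, O6, C4 and C9 form a ring of five at the transition state. What do you have on the left of the arrow? One partner is the nitrile oxide `[CH:7]#[N+:5][O-:6]`, a chain of three heavy atoms. C7 carries a hydrogen and a triple bond to N5, N5 bears the formal positive charge, and O6 bears the formal negative charge and is bonded to N5 alone.

The other partner is `CC(=O)OC[CH:4]=[C:9](C)C`, with an ester group at one end. A methylene group links the ester oxygen to C4. C4 carries one hydrogen and a double bond to C9, and C9 carries two methyl groups.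

Which end of the chain meets which end of the double bond? You can read that off the right of the arrow: C7 is bonded to C9, and O6 is bonded to C4. The product `CC(=O)OC[C@H:4]1[O:6][N:5]=[CH:7][C:9]1(C)C` holds a five-membered ring of O6, N5, C7, C9 and C4.

Now count the bonds atom by atom. C9 ends up with its two methyl groups, C4 and C7, and it has no hydrogen. C4 keeps its hydrogen and its methylene group and takes O6 as a new neighbour. N5 and O6 are both neutral as drawn in the product. And the ester group? None of its atoms carries a label. How high is the pass?

Energies are electronic, at B3LYP-D3(BJ)/def2-SVP; the barrier is counted from the complex of the two partners; each number in a solvent rests on single points at the gas-phase geometries and is set against the gas phase; 0.5 kcal/mol or less counts as about the same. In the calculation this step has a barrier of 19.4 kcal/mol in the gas phase. Acetonitrile leaves the barrier unchanged to the tenth of a kcal/mol in the conductor-like model and leaves it unchanged to the tenth of a kcal/mol in SMD: both count as about the same as in the gas phase. Toluene leaves the barrier unchanged to the tenth of a kcal/mol in the conductor-like model and raises it by 0.3 kcal/mol in SMD: both count as about the same as in the gas phase. Acetonitrile and toluene leave the barrier about where the other does, 0.0 kcal/mol apart, both in the conductor-like model. Charges are IAO charges. The labelled atoms are, as drawn, C7, N5 and O6 of the nitrile oxide and the two alkene carbons C4 and C9, and at them C7-C9 and O6-C4 form, C7-N5 drops to a double bond and C9-C4 drops to a single bond. At the transition state the labelled atoms bear 0.27 e less charge, signs aside, than at the reactant end of the path. Of every 100 steps computed alike whose labelled atoms bear over 0.10 e less charge, signs aside, at the transition state, acetonitrile in the conductor-like model lowers the barrier in 30, leaves it about the same in 35 and raises it in 35: this step is one of the 35 with about the same barrier; in SMD acetonitrile leaves this step's barrier about the same.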